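`[O:9]=[CH2:5].CC[C:8]([O:7]C)=[CH2:3]`

Two bonds have to be made here, C5-O7 and O9-H3, and two have to be broken, H3-C3 and O7-C8. The partners are formaldehyde, `[O:9]=[CH2:5]`, and the methyl enol ether `CC[C:8]([O:7]C)=[CH2:3]`. Read off the drawings, the methoxy oxygen O7 leaves the vinyl carbon C8 and attaches itself to the carbonyl carbon C5, while the carbonyl oxygen O9 picks up H3 from the terminal carbon C3. What remains of the enol ether is the alkyne `[CH:3]#[C:8]CC`. The formaldehyde ends up as the hemiacetal `C[O:7][CH2:5][OH:9]`. At the saddle point the reacting atoms form a ring of six atoms: H3, C3, C8, O7, C5 and O9.

The saddle point and the minima on both sides were optimised at B3LYP-D3(BJ)/def2-SVP in the gas phase. Every other level named below is a single point on those structures.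

A chemist who takes a barrier from a paper takes it at some level of theory. How high is the climb for this step? By how much does the number differ when another level is put on the same structures? What does the dispersion term contribute? One convention is needed to start with: unless something else is named, an energy here is an electronic energy at B3LYP-D3(BJ)/def2-SVP in the gas phase, and a barrier is counted from the separated molecules.

The shifts are told before the barriers, beginning with the dispersion term: at B3LYP-D3(BJ)/def2-SVP, in electronic energy, the D3(BJ) dispersion term lowers the barrier, counted from the separated molecules, by 4.9 kcal/mol. Next in the row of names, going from B3LYP-D3(BJ)/def2-SVP to M06-2X/def2-TZVP//B3LYP-D3(BJ)/def2-SVP, in electronic energy in the gas phase, raises the barrier, counted from the separated molecules, by 1.9 kcal/mol. For the remaining level, going from B3LYP-D3(BJ)/def2-SVP to ωB97M-V/def2-TZVP//B3LYP-D3(BJ)/def2-SVP, in electronic energy in the gas phase, raises the barrier, counted from the separated molecules, by 2.3 kcal/mol.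

Now the barriers themselves, in the same order. The geometry's own level has a barrier of 54.7 kcal/mol in electronic energy above the separated molecules at B3LYP-D3(BJ)/def2-SVP in the gas phase. With the dispersion term left out, the computed result is a barrier of 59.6 kcal/mol in electronic energy above the separated molecules at B3LYP/def2-SVP//B3LYP-D3(BJ)/def2-SVP in the gas phase. The next single point gives a barrier of 56.6 kcal/mol in electronic energy above the separated molecules at M06-2X/def2-TZVP//B3LYP-D3(BJ)/def2-SVP in the gas phase. The calculation closes the row with a barrier of 57.0 kcal/mol in electronic energy above the separated molecules at ωB97M-V/def2-TZVP//B3LYP-D3(BJ)/def2-SVP in the gas phase.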